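A: Start from the drawn structures. `O=C[c:3]1[n:1][cH:2][n:5][o:7]1` is a ring of five atoms, and C3 sits between O7 and N1. In the formyl member C3 carries a formyl group. In the methyl member, `C[c:3]1[n:1][cH:2][n:5][o:7]1`, a methyl group stands on that atom, and this is the one change.

B: Which bonds go?

A: N1-C2 breaks and C3-O7 breaks. Two fragments leave, as `O=C[c:3]1[n:1][cH:2][n:5][o:7]1>>[N+:5]([O-:7])#[CH:2].O=C[C:3]#[N:1]` shows. The varied group stands on an atom that gives up a bond.

B: What would one expect from that alone?

A: The forecaster reasoned that the electrons of the carbon-oxygen bond would drift toward oxygen. It reasoned that the ring carbon would then take on positive character. A methyl group should sit comfortably beside such a centre, and a formyl group was expected to work against it. The forecaster argued that the formyl group would also give up conjugation with the ring as the ring opens. It expected both effects to stay limited in size.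

B: Then the energies. By what convention?

A: Throughout, barriers are counted from the minimum at the reactant end of the path; unless something else is named they are given in electronic energy, in the gas phase, at ωB97M-V/def2-TZVP//B3LYP-D3(BJ)/def2-SVP. On which member comes out below, the blind forecast that the methyl member would have the lower barrier holds: the barrier in electronic energy above the minimum at the reactant end of the path at ωB97M-V/def2-TZVP//B3LYP-D3(BJ)/def2-SVP in the gas phase for the formyl member, 75.4 kcal/mol, is higher than that for the methyl member, 74.3 kcal/mol.

B: And the distance between them?

A: The calculation gives a gap: the barrier in electronic energy above the minimum at the reactant end of the path at ωB97M-V/def2-TZVP//B3LYP-D3(BJ)/def2-SVP in the gas phase of the formyl member lies 1.1 kcal/mol above that of the methyl member. On its size, the blind forecast of 2.0 kcal/mol for the gap by which the methyl member would lie below the other, both barriers taken in electronic energy above the minimum at the reactant end of the path at ωB97M-V/def2-TZVP//B3LYP-D3(BJ)/def2-SVP in the gas phase, came out 0.9 kcal/mol too large, which counts as a hit.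

B: Now the transition states. Where do they lie on the path?

A: According to the calculation, the transition state is late in both members. Also, the two members are about the same in the mean share of their change in bond order that the two breaking bonds have made, the charge on C2 and the synchronicity, all at the transition state.

B: The argument rested on charge. How is charge defined here?

A: For what comes next, charges are IAO charges and bond orders are Wiberg bond orders in the IAO basis, at B3LYP-D3(BJ)/def2-SVP. C3 bears the group and is the atom to ask about. The calculation finds that the charge on C3 at the transition state of the formyl member, 0.12 e, is more negative than that at the transition state of the methyl member, 0.18 e.

B: And its ring neighbour N1?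

A: There the calculation finds that the charge on N1 at the transition state of the formyl member, -0.19 e, is more positive than that at the transition state of the methyl member, -0.24 e.

B: Where does each step end?

A: The calculation finds that the reaction energy in electronic energy between the minima at the two ends of the path at ωB97M-V/def2-TZVP//B3LYP-D3(BJ)/def2-SVP in the gas phase for the methyl member, 53.4 kcal/mol, is lower than that for the formyl member, 56.4 kcal/mol.

B: That leaves the oxygen. What charge does it carry?

A: The calculation finds that the charge on O7 at the transition state of the formyl member, -0.33 e, is more positive than that at the transition state of the methyl member, -0.37 e.

B: Does the charge on O7 go along with the barrier in this pair?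

A: In this pair the lower barrier in electronic energy above the minimum at the reactant end of the path at ωB97M-V/def2-TZVP//B3LYP-D3(BJ)/def2-SVP in the gas phase goes with the more negative charge on O7 at the transition state.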